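Which groups sit on the reacting atoms? The step as drawn is `N#CCC/[C:6]([CH2:5]CC#N)=[O+:9]/[O-:4]>>N#CCC/[C:6](=[CH:5]/CC#N)[O:9][OH:4]`. The reactant `N#CCC[C:6]([CH2:5]CC#N)=[O+:9][O-:4]` has C6 at its centre, and C6 carries two arms that are alike as drawn: each is a chain of two methylene carbons capped by a cyano group. C5 is the inner methylene carbon of one arm, so it stands directly on C6. It bears H5, a second hydrogen and the outer methylene carbon of that arm, and this outer carbon holds the cyano group. O9 stands on C6, and O4 stands on O9. O9 has a formal positive charge and O4 a formal negative charge.

What kind of step is this?

The step drawn here, read from left to right, is a 1,4-shift of a hydrogen from the syn alkyl group of a carbonyl oxide to its end oxygen.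

Which bonds are made and broken? One bond forms and one breaks: H5-O4 forms, and H5-C5 breaks. The moving hydrogen goes from C5 to O4, and C6 and O9 lie between these two atoms along the chain.

What becomes of the bonds along that chain? In the reactant, C6-O9 is drawn double and C5-C6 single. In the product `N#CC/[CH:5]=[C:6](/CCC#N)[O:9][OH:4]` the drawing is the other way round: C5-C6 rises to a double bond, and C6-O9 drops to a single bond. The oxygen-oxygen bond is drawn single on both sides. The two formal charges of the reactant are gone from the product, which is drawn neutral.

What stands at the reacting atoms in the product? C5 keeps its second hydrogen and the methylene carbon with its cyano group. C6 keeps the other arm, untouched as drawn, and O9. O4 now carries the former H5, so a hydroperoxide group stands on C6.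

Where do the cyano groups stand relative to these atoms? Both are drawn alike on the two sides, and neither sits directly on a reacting atom. One methylene carbon separates C5 from the cyano carbon of its arm, and two methylene carbons separate C6 from the cyano carbon of the other arm.

At B3LYP-D3(BJ)/def2-SVP in the gas phase: electronic energies, counted from the minimum at the reactant end of the path; a bond's progress is the share made of its change in Wiberg bond order between the path's two ends.

18.8 kcal/mol is the barrier, -11.7 kcal/mol the reaction energy.

The saddle point has H5-O4 at 1.31 Å (bond order 0.41) and H5-C5 at 1.39 Å (bond order 0.46).

At the saddle point the two forming and breaking bonds have come 48% of their way on the mean; its class, 54 steps computed alike, has a median of 44%, with eight of ten from 42% to 48%: this step lies at the upper edge of that span, within a point of its end.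

Halved at the median of their reaction energies, -17.3 kcal/mol, these steps show a median of 43% at the saddle points of the more downhill half and of 46% in the other half: 3 points apart, the more downhill half the less far along, but step by step the tie is weak (a correlation of +0.27 between reaction energy and progress; under +0.50): in this class the two halves do not part clearly; this step is of the less downhill half.

Its class beside two others computed alike, in the order of their median reaction energies; each gives that median and the median of how far the bonds have come at the saddle points: 76 steps of the kind a diimide reduction of an alkyne: -89.2 kcal/mol, 16%; this step's own class, 54 steps: -17.3 kcal/mol, 44%; 354 steps of the kind a four-electron ring opening of a 1-azetine: -6.3 kcal/mol, 47%.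

Within 4 points of the median of this step's class: there lie eight of ten or more of its steps, and so much a next step of the class has to allow for.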